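In `C[S:4]Cc1cccc(F)c1.C#C[CH2:8][Br:3]>>C#C[CH2:8][S@@+:4](C)Cc1cccc(F)c1.[Br-:3]` one bond has to be made and one has to be broken: S4-C8 forms and C8-Br3 breaks. The step drawn here, read from left to right, is a bimolecular alkylation of a sulfide by an alkyl halide to a sulfonium salt. The sulfide `C[S:4]Cc1cccc(F)c1` brings S4, a sulfur atom with two carbon neighbours: a methyl group and a methylene group that joins it to a benzene ring bearing fluorine at the meta position. The partner `C#C[CH2:8][Br:3]` brings C8, a methylene carbon that stands between the bromine atom Br3 and a terminal alkyne. No other bond changes: the methyl group, the ring, the fluorine and the carbon-carbon triple bond are drawn alike on both sides of the arrow. On the right, `C#C[CH2:8][S@@+:4](C)Cc1cccc(F)c1` has S4 with three carbon neighbours and a positive formal charge, and `[Br-:3]` is Br3 as a free bromide ion with a negative formal charge. C8 keeps its two hydrogens and its bond to the alkyne carbon, and exchanges Br3 for S4. Two neutral molecules on the left therefore give two separate charged species on the right.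

The path has a single stage. What follows is electronic energy at B3LYP-D3(BJ)/ma-def2-SVP (with p functions on hydrogen) in a conductor-like polarizable continuum model of acetonitrile wherever nothing else is named, with each barrier counted from the complex of the two partners; the geometries were optimised in that medium too. The charges are IAO charges and the bond orders are of Wiberg's kind, in the IAO basis. S4 and C8 are the atoms that meet; C8 and Br3 are the atoms that part. For these three atoms, at 3% of the stretch of the path in which the bonds change the electronic energy at B3LYP-D3(BJ)/ma-def2-SVP (with p functions on hydrogen) in a conductor-like polarizable continuum model of acetonitrile is 2.8 kcal/mol above the complex of the two partners, with S4-C8 at 3.03 Å (bond order 0.04), C8-Br3 at 2.11 Å (0.85).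

Where on the stretch in which S4-C8 and C8-Br3 change does the transition state lie? The transition state comes at 48% of the stretch of the path in which the bonds change. Along S4-C8 and C8-Br3, at 48% of the stretch of the path in which the bonds change the electronic energy at B3LYP-D3(BJ)/ma-def2-SVP (with p functions on hydrogen) in a conductor-like polarizable continuum model of acetonitrile is 11.3 kcal/mol above the complex of the two partners, with S4-C8 at 2.56 Å (bond order 0.34), C8-Br3 at 2.59 Å (0.40). How far have the bond changes come at the transition state? Judged by how far the bond changes have come at the transition state, 47% on average (under 40% early, over 60% late), the transition state is central; the per cent of the stretch says where it lies on the way, which is another measure. How high is the barrier that S4 and C8 have to pass on the way to the new bond? The step carries a barrier of 11.3 kcal/mol in electronic energy above the complex of the two partners at B3LYP-D3(BJ)/ma-def2-SVP (with p functions on hydrogen) in a conductor-like polarizable continuum model of acetonitrile. Beside that value stands a barrier of 19.7 kcal/mol in electronic energy above the complex of the two partners at ωB97M-V/def2-TZVP//B3LYP-D3(BJ)/ma-def2-SVP (with p functions on hydrogen) in a conductor-like polarizable continuum model of acetonitrile.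

The point at 48% of the stretch of the path in which the bonds change is not the path's end: its energy stands 21.2 kcal/mol above the minimum at the product end of the path. The step has a reaction energy of -9.9 kcal/mol in electronic energy between the minima at the two ends of the path at B3LYP-D3(BJ)/ma-def2-SVP (with p functions on hydrogen) in a conductor-like polarizable continuum model of acetonitrile.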